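Bonds to make and break in `[CH2:1]=[N+:7]=[N-:9].COC[C:4](C(=O)OC)=[CH2:8]>>COC[C@:4]1(C(=O)OC)[N:9]=[N:7][CH2:1][CH2:8]1`: C1-C8 and N9-C4 form, and nothing drawn is lost outright. As drawn, from left to right, this step is a 1,3-dipolar cycloaddition of a diazo compound to an alkene. One molecule is diazomethane: C1 is a methylene carbon carrying two hydrogens and double-bonded to N7, which carries the formal plus charge. N7 is double-bonded in turn to N9, which carries the formal minus charge and has no other neighbour. The other molecule is an acrylate ester with a further group on its inner alkene carbon. C8 is the methylene end of the alkene, with two hydrogens and no substituent. C4 is the inner alkene carbon, and it carries two groups: a methoxymethyl group and a methyl ester group, the ester joined to C4 through its carbonyl carbon. The drawing pairs the ends this way: the carbon end of the diazo unit, C1, meets the unsubstituted alkene carbon C8, and the nitrogen end, N9, meets the substituted carbon C4. C1-N7 drops to a single bond, and C8-C4 drops to a single bond. N7-N9 is drawn as a double bond on both sides of the arrow. In the transition state the ester carbonyl group is s-cis to the reacting C8-C4 double bond, and the reacting atoms form a ring of five atoms. The product is a neutral five-membered ring of C1, N7, N9, C4 and C8 with a nitrogen-nitrogen double bond in it; C4 is now a stereocentre, drawn in one configuration, bearing N9, C8 and both of its groups. Geometries from B3LYP-D3(BJ)/def2-SVP; on them electronic energies in the gas phase, barriers from the separated molecules. This step's barrier is 10.0 kcal/mol at M06-2X/def2-TZVP and 8.9 kcal/mol at ωB97M-V/def2-TZVP: it moves by -1.1 kcal/mol. Among the 633 steps of its class computed alike the median move is -1.5 kcal/mol; between -2.0 kcal/mol and -0.9 kcal/mol lie eight of ten: this step lies inside that span. For a next step of this class computed alike: add the class's median to the barrier at M06-2X/def2-TZVP and allow for 0.6 kcal/mol: so near the sum came to the barrier at ωB97M-V/def2-TZVP in eight of ten or more of these steps. On this step itself 10.0 kcal/mol with the median added gives 8.5 kcal/mol, 0.4 kcal/mol from the 8.9 kcal/mol at ωB97M-V/def2-TZVP: within that allowance.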